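How high is the barrier when an iridium hydride reduces a bicyclic ketone? Here are the ketone and the iridium hydride complex: `CC1(C)O[C@]2(C)CC[C:3](=[O:1])[C@H]1O2.[IrH+:6]<-1<-2<-3<-45(<-[c-]6(C)[c]4(C)[c]3([c]2([c]61C)C)C)<-[NH2:7]CC[N:4]5S(=O)(=O)C>>CC1(C)O[C@]2(C)CC[C@H:3]([OH:1])[C@H]1O2.[Ir+:6]1<-2<-3<-4<-5(<-[c]6([c]2(C)[c-]5([c]3([c]64C)C)C)C)[N:4](CC[NH:7]1)S(=O)(=O)C`

Ir6 holds H6, N4 and N7, and H7 sits on N7. The ketone carbon C3 bears O1, in a frame with two ring oxygens, a methyl group on one bridgehead and a carbon with two methyl groups beside the other. The ligands of Ir6 at the start include pentamethylcyclopentadienyl and a mesylated ethylenediamine. The charges drawn on the metal and on its ring cancel, and the complex is neutral. Behind both geometries and energies stands OrbMol v2, which is a neural network potential. At the start and at the end the two drawn molecules make up a single complex. The step is a transfer of two hydrogens, one from iridium and one from nitrogen, to a carbonyl group. As drawn, C3-H6 and O1-H7 form, and Ir6-H6 and N7-H7 break.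

The forecaster had the structures, the type of step, the method and a remark on the start, and no number. The forecaster took the metal as a neutral, saturated hydride with an electron-rich ring, and reasoned that the mesyl group on N4 would pull charge away and leave N7-H7 acidic, ready to hold O1 by a hydrogen bond from the outset. It judged the ketone activated by the oxygen on the neighbouring bridgehead carbon, and the bicyclic frame as willing to let C3 turn tetrahedral. The cage and its quaternary carbon seemed to add some crowding, though a hydride was small enough to reach C3. It pictured a concerted, asynchronous, outer-sphere step with H6 moving first and H7 still largely on N7 in the transition structure, and with only the hydrogen bond to hold the separating charge, it settled on a modest barrier. It saw the product as an unsaturated amido complex, helped by donation from N7 to iridium and probably by a hydrogen bond from the alcohol to N7. The new carbon-hydrogen and oxygen-hydrogen bonds seemed nearly to pay for the lost ones, leaving the step slightly uphill. At the saddle point it wanted C3-H6 still long and Ir6-H6 stretched only a little from its usual length.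

OrbMol v2 aims to copy ωB97M-V/def2-TZVPD; a small network trained at that level on like steps corrected the electronic energies. Zero-point energy is missing from the electronic energies, while a hydrogen moves in this step. The measure is gas-phase electronic energy, from the starting form. The answer to the opening question is a barrier of 20.8 kcal/mol. A single arrangement and conformer of the partners was followed, and a lower one may exist. The guess of 9.0 kcal/mol for the barrier ended up 11.8 kcal/mol too low. The step ends 5.8 kcal/mol above its start, and the step also carries a return barrier of 15.0 kcal/mol. On end minus start the forecaster offered 2.0 kcal/mol, which is 3.8 kcal/mol too low.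

Now for the geometry around the moving hydrogens. At the saddle point the hydride lies nearer to carbon than to the metal but still bridges both, and the proton is on the move. Ir6-H6 goes from 1.59 Å in the starting form to 1.86 Å at the top of the barrier. On Ir6-H6 at the saddle the forecaster named 1.71 Å, which is 0.15 Å too short. C3-H6 moves from 1.25 Å at the top of the barrier to 1.10 Å in the final form. On C3-H6 at the saddle the forecaster gave 1.58 Å, which is 0.33 Å too long. N7-H7 is 1.02 Å in the starting form and 1.21 Å at the top of the barrier. O1-H7 is 0.97 Å in the final form, and the saddle-point length of O1-H7 is left out, as the method fixes it less well. The heavy atoms follow along. O1-C3 passes from 1.22 Å through 1.33 Å at the top of the barrier to 1.42 Å. In the starting form Ir6-N7 is 2.15 Å, at the top of the barrier 2.10 Å, in the final form 1.96 Å. Ir6-N4 runs from 2.11 Å through 2.08 Å at the top of the barrier to 2.03 Å. Angles at the moving hydrogens finish the geometry. The angle Ir6-H6-C3 is 152° at the top of the barrier, and the angle N7-H7-O1 is 162° at the top of the barrier. The earlier and later steps of the cycle were not calculated.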